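`CC1=CC(=O)C([C@@]2(C)CC[C:3](=[O:1])C2(C)C)=CC1=O.[RuH2:4]<-1<-2(<-[NH:5](CC[P]1(C(C)C)C(C)C)CC[P]2(C(C)C)C(C)C)<-[C-]#[O+]`

I begin with the organic partner, a cyclopentanone whose carbonyl group is C3-O1. Its ring is bound through a carbon bearing a methyl group to a quinone ring that carries a methyl group of its own, and a carbon with geminal methyl groups stands beside C3. The metal complex comes with it, and I have no short name for either molecule. Here is the step: `CC1=CC(=O)C([C@@]2(C)CC[C:3](=[O:1])C2(C)C)=CC1=O.[RuH2:4]<-1<-2(<-[NH:5](CC[P]1(C(C)C)C(C)C)CC[P]2(C(C)C)C(C)C)<-[C-]#[O+]>>CC1=CC(=O)C([C@@]2(C)CC[C@H:3]([O-:1])C2(C)C)=CC1=O.[RuH+:4]<-1<-2(<-[C-]#[O+])<-[NH:5](CC[P]2(C(C)C)C(C)C)CC[P]1(C(C)C)C(C)C`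

What happens here is the shift of a hydride from a pincer complex of ruthenium to a carbonyl group, as far as the ion pair. Arrows in the drawing mark ligands that give both electrons of the bond. The coordinates and energies are those of OrbMol v2, a neural network potential. Now I read the metal. In the starting complex Ru4 bears carbon monoxide and an amine pincer with two diisopropylphosphino arms. Ethylene bridges tie both phosphorus atoms to N5, and each arm closes a chelate ring with Ru4. Ru4 also holds H4 and a second hydride with no label, which stays on the metal through the step. N5 carries H5. As the drawing has it, C3-H4 forms, and Ru4-H4 breaks. The quinone has carbonyl groups too, but the drawing touches only C3-O1. C3 ends up bonded to O1, the former H4 and its ring neighbours, with a negative charge on O1 and a positive charge on Ru4.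

I keep my eye on H4 and H5, and the drawing leaves me questions. How far has H4 gone at the saddle? Does anything tie O1 to H5 on the way? Does H5 stay on N5? Does H4 let go of Ru4 completely? Do the ions part? What does the climb cost, and where does the path end?

At the start the two drawn molecules lie together as a single complex. No bond lengths are given for the start and the end, as too few were checked. Now the saddle. At the top of the barrier C3-H4 is 1.65 Å, and Ru4-H4 is 1.77 Å at the top of the barrier. The angle Ru4-H4-C3 is 145° at the top of the barrier. O1-C3 comes to 1.25 Å at the top of the barrier. On the pincer side, at the top of the barrier O1···H5 stands at 1.89 Å, and N5-H5 is 1.03 Å at the top of the barrier. The angle N5-H5-O1 is 155° at the top of the barrier. Ru4-N5 is 2.19 Å at the top of the barrier. Then the last frame. At the end H5 is still on N5 and holds O1, and the two ions lie together as a pair. At the end H4 still bridges to Ru4, though the drawing shows no bond.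

Now the energies. OrbMol v2 aims to copy ωB97M-V/def2-TZVPD, and a small network trained at this level on similar steps corrected its electronic energies. Zero-point energy is missing from the electronic energies, while a hydrogen moves in this step. Gas-phase electronic energy is meant, measured from the starting minimum. The path climbs to a saddle point 14.3 kcal/mol above the start. Only one starting arrangement and conformer of the partners was followed. Counted from the start, the final form is 9.0 kcal/mol higher.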